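Bonds to make and break in `C[CH:2](C)[c:1]1[n:4][o:6][c:9](=O)[o:8]1>>C[CH:2](C)[N:4]=[C:1]=[O:8].O=[C:9]=[O:6]`: C2-N4 forms, while C2-C1, N4-O6 and C9-O8 break. The reactant is a neutral five-membered ring carrying an isopropyl group and a carbonyl oxygen. Its ring atoms, in drawn order, are C1, N4, O6, C9 and O8, and O8 closes back onto C1. C1 is the ring carbon that holds the isopropyl group, through C2, a CH with two methyl groups. C9 is the other ring carbon; it sits between the two ring oxygens, O6 and O8, and carries the carbonyl oxygen. Two products come away. One is isopropyl isocyanate: N4 now bears C2 and a double bond to C1, and C1-O8 rises to a double bond. The other is carbon dioxide: O6-C9 rises to a double bond, next to the carbonyl group that C9 already carried.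

For this reaction's class there is a card (a summary in numbers, counted over reactions of one class), made from 49 reactions that we computed ourselves; as drawn, each is a loss of carbon dioxide from a dioxazolone to an isocyanate (the Lossen type); all of them start from 3-methyl-1,4,2-dioxazol-5-one, or a 1,4,2-dioxazol-5-one whose position 3 is bound to a saturated CH group or a saturated carbon without hydrogen. At ωB97M-V/def2-TZVP//B3LYP-D3(BJ)/def2-SVP in the gas phase, all energies are electronic; a barrier counts from the minimum at the reactant end of the path. The card's barriers have a median of 41.8 kcal/mol; eight of ten lie between 40.3 kcal/mol and 44.0 kcal/mol. Estimating each member by the median of all the others gives a mean absolute error of 1.5 kcal/mol, and 80% of the members come out within two kcal/mol. Left out in its turn, this reaction is given 41.8 kcal/mol. This reaction's calculated barrier is 41.1 kcal/mol. Held against the range that eight in ten of the card's barriers fill, this barrier lies inside it. The estimate missed by 0.7 kcal/mol, too high; that is smaller than the card's mean error of 1.5 kcal/mol. At the saddle point, for C2-N4 eight of ten of the card's reactions have 2.22 Å to 2.30 Å, the card estimates 2.25 Å, and the calculation gives 2.22 Å; for C2-C1 eight of ten of the card's reactions have 1.57 Å to 1.63 Å, the card estimates 1.59 Å, and the calculation gives 1.58 Å; for N4-O6 eight of ten of the card's reactions have 1.91 Å to 1.96 Å, the card estimates 1.94 Å, and the calculation gives 1.93 Å; for C9-O8 eight of ten of the card's reactions have 2.13 Å to 2.20 Å, the card estimates 2.17 Å, and the calculation gives 2.16 Å.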